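Which bonds change in `C[S@:4](=[O:3])[CH2:9]/[CH:5]=[CH:1]/c1cc(F)cc(F)c1>>C[S:4][O:3][C@H:1](c1cc(F)cc(F)c1)[CH:5]=[CH2:9]`, and what barrier does the step have when one set of geometries is computed in two ways?

C1-O3 has to be made and C9-S4 has to be broken. As drawn, from left to right, this step is a [2,3]-sigmatropic rearrangement of an allylic sulfoxide or selenoxide (the Mislow-Evans type).

The reactant is a sulfoxide. S4 carries three groups as drawn: a methyl group, O3 through a double bond, and the methylene carbon C9. The sulfur is drawn with a defined configuration. O3 has S4 as its one neighbour. C9 is joined by a single bond to C5, and C5 is joined to C1 by a trans double bond. C5 bears one hydrogen. C1 bears one hydrogen and a phenyl ring with two fluorine atoms, each meta to the ring carbon that is joined to C1.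

Three bonds change their order in the same step. C5-C9 rises to a double bond, C1-C5 drops to a single bond, and S4-O3 drops to a single bond. The methyl group stays on S4 and the fluorinated ring stays on C1. At the saddle point the reacting atoms C1, C5, C9, S4 and O3 form a ring of five atoms.

The product is an allylic sulfenate ester. O3 now bridges C1 and S4. C1 is a drawn stereocentre bearing hydrogen, the fluorinated ring, O3 and a vinyl group that ends in C9. S4 has two neighbours, the methyl group and O3.

Electronic energies in the gas phase, barriers from the reactant at its lowest located minimum; both levels on geometries from B3LYP-D3(BJ)/def2-SVP. The barrier of this step: 12.3 kcal/mol at B3LYP-D3(BJ)/def2-SVP; 19.0 kcal/mol at B3LYP-D3(BJ)/def2-TZVP; the move, +6.7 kcal/mol. Its class, 99 steps computed alike, has a median of +5.9 kcal/mol for that change, with eight of ten from +2.4 kcal/mol to +7.2 kcal/mol: this step lies inside that span. In eight of ten or more of these steps the class's median, added to the barrier at B3LYP-D3(BJ)/def2-SVP, gave the barrier at B3LYP-D3(BJ)/def2-TZVP to within 3.5 kcal/mol: on a next step of the class computed alike allow for that much. On this step itself 12.3 kcal/mol with the median added gives 18.2 kcal/mol, 0.8 kcal/mol from the 19.0 kcal/mol at B3LYP-D3(BJ)/def2-TZVP: within that allowance; without the median added the miss is 6.7 kcal/mol; this step is itself among the 99 steps counted.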